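`CCS[C@H]1C[C@H:7]2[CH:5]=[N:2][C@@H:1]1[N:6]=[N:3]2>>CCS[C@H]1C[CH:7]=[CH:5][N:2]=[CH:1]1.[N:3]#[N:6]`

`C1C[C@H:1]2[N:6]=[N:3][C@@H:7]1[CH:5]=[N:2]2>>C1C[CH:1]=[N:2][CH:5]=[CH:7]1.[N:3]#[N:6]`

Taken from left to right as drawn, each of the two reactions is a retro-Diels-Alder loss of dinitrogen from the bridged adduct of an azine and an alkene or allene.

The ethylthio member and the hydrogen member each have one bridged bicyclic molecule on the left-hand side and two molecules on the right-hand side: dinitrogen and a six-membered ring that holds one nitrogen atom. On the left-hand side, C1 and C7 are the bridgehead carbons, and three bridges join them: N2 and C5 with a double bond between them, N6 and N3 with a double bond between them, and two saturated carbons. The bonds C7-N3 and N6-C1 break. Of the bonds that stand on both sides, C7-C5 rises to a double bond, C1-N2 rises to a double bond, N2-C5 drops to a single bond and N3-N6 rises to a triple bond. The one changed group stands on the saturated carbon bonded to C1: the ethylthio member has an ethylthio group there, bound through sulfur, and the hydrogen member has a hydrogen atom. On the left-hand side this carbon is next to C1, and a methylene carbon separates it from C7. On the right-hand side it keeps both of these neighbours, in the six-membered ring.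

A difference of 1.0 kcal/mol or less is too close to call; above that, the lower reaction energy is the more negative or less positive one; the level B3LYP-D3(BJ)/def2-SVP and electronic energy are common to the four reaction energies; either member's reaction energy is a difference between the separate, relaxed molecules of the two sides: right-hand side less left-hand side; the four numbers rest on the structures optimised in the gas phase.

The ethylthio member has a reaction energy of -32.9 kcal/mol in the gas phase, the hydrogen member one of -30.2 kcal/mol, so that the ethylthio member lies 2.7 kcal/mol lower.

The reaction energies in a conductor-like polarizable continuum model of acetonitrile are -30.3 kcal/mol (the ethylthio member) and -27.3 kcal/mol (the hydrogen member); the two differ by 3.0 kcal/mol, with the ethylthio member the lower.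

The hydrogen member's reaction energy less the ethylthio member's equals the energy of an exchange on paper, in which the hydrogen member's reaction runs forwards and the ethylthio member's backwards.

On going from the gas phase to the conductor-like model of acetonitrile the reaction energy of the ethylthio member shifts by +2.6 kcal/mol, the one of the hydrogen member by +2.9 kcal/mol; that takes the difference from +2.7 kcal/mol to +3.0 kcal/mol: a change of 0.3 kcal/mol.

For 416 counted pairs from 385 reactions of the class, the median shift of a reaction energy is 2.4 kcal/mol in size, the median change of a difference 0.3 kcal/mol; eight in ten differences change by 0.7 kcal/mol or less; a lower member can be named in the gas phase in 191 pairs: in the conductor-like model of acetonitrile the same member is lower in 157, the other in none, and the call is too close in 34; this pair was itself counted for the class.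

If a further pair from the class is to be judged, take the difference as it stands in the gas phase and use that value in the conductor-like model of acetonitrile: eight pairs out of ten stay within 0.7 kcal/mol; in 157 of the 191 ranked pairs the lower member stays the same; a difference changes by 0.3 kcal/mol in the median, a reaction energy on its own shifts by 2.4 kcal/mol: at least twice as much; whether the continuum model is right in itself, these counts do not say.

For this pair the rule is off by 0.3 kcal/mol, a miss within the 0.7 kcal/mol that covers eight pairs in ten; the ranking is the same both times: the ethylthio member lies lower in the gas phase and in the conductor-like model of acetonitrile.

How often such an estimate holds was counted on some computed cases of the class; for further cases it may hold less often.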